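`O=C1CC[N+:9](=[CH2:3])[N-:8]1.FC(F)(F)[C:6]#[CH:5]>>O=C1CC[N:9]2[CH2:3][C:6](C(F)(F)F)=[CH:5][N:8]12`

`O=C1CC[N+:9](=[CH2:3])[N-:8]1.CC(C)[C:6]#[CH:5]>>CC(C)[C:6]1=[CH:5][N:8]2C(=O)CC[N:9]2[CH2:3]1`

The two reactions shown share their class: either one, taken from left to right as drawn, is a 1,3-dipolar cycloaddition of an azomethine imine to an alkyne.

One group is swapped, and that's the whole change: C6 of the alkyne carries a trifluoromethyl group in the trifluoromethyl member and an isopropyl group in the isopropyl member. Left-hand side, both members: the same azomethine imine, a five-membered ring holding a carbonyl group and the adjacent nitrogens N8 and N9. N9 has the formal plus charge and a double bond to the exocyclic methylene carbon C3; N8 has the formal minus charge. Next to it stands a terminal alkyne, with the hydrogen on C5 and the changed group on C6. Right-hand side, both members: one neutral bicyclic molecule, the original ring fused through the two nitrogens to a new five-membered ring of N8, N9, C3, C6 and C5. Two bonds form, C3-C6 and N8-C5. C3-N9 drops to a single bond. C6-C5 is triple on the left and double on the right. The changed group sits directly on C6 on each side: an atom of the triple bond on the left, an atom of the new C3-C6 bond and of the ring double bond on the right.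

Neither kind of energy has structures of its own: structures and harmonic frequencies are those of B3LYP-D3(BJ)/def2-SVP; a difference of 1.0 kcal/mol or less is too close to call; above that, the lower reaction energy is the more negative or less positive one; for both members the reaction energy is taken between the separate, relaxed molecules of the two sides, right-hand side less left-hand side; what is compared throughout is the reaction energy at B3LYP-D3(BJ)/def2-SVP in the gas phase; the conditions behind a free energy are an ideal gas at 1 atm for each molecule, and 298.15 K; both reactions join two molecules into one; the entropy lost with the free motion of two molecules enters only the free energy, with a plus sign.

In electronic energy the trifluoromethyl member shows a reaction energy of -68.7 kcal/mol, the isopropyl member one of -60.4 kcal/mol: the trifluoromethyl member is lower in reaction energy by 8.3 kcal/mol.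

The trifluoromethyl member's reaction energy in free energy amounts to -51.1 kcal/mol, the isopropyl member's to -42.0 kcal/mol; the two differ by 9.1 kcal/mol, with the trifluoromethyl member the lower.

Subtracting the trifluoromethyl member's reaction energy from the isopropyl member's gives the energy of a formal exchange: the isopropyl member's reaction forwards, the trifluoromethyl member's backwards.

Between electronic energy and free energy the shifts in reaction energy are +17.6 kcal/mol for the trifluoromethyl member, +18.4 kcal/mol for the isopropyl member; that takes the difference from +8.3 kcal/mol to +9.1 kcal/mol: a change of 0.8 kcal/mol.

The count for this class covers 263 pairs built from 257 reactions: one reaction energy shifts by 18.0 kcal/mol and a pair's difference by 0.5 kcal/mol (median sizes); in eight pairs out of ten the difference changes by 1.0 kcal/mol at most; of 197 pairs with a lower member in electronic energy, that member is still the lower in free energy in 194, the other one in none, and the call is too close in 3; the pairs counted for the class include this pair.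

On a further pair from this class, the difference in electronic energy is kept as the estimate in free energy, with 1.0 kcal/mol either way covering eight cases out of ten; in 194 of the 197 ranked pairs the lower member stays the same; one reaction energy alone shifts by 18.0 kcal/mol in the median, at least double the 0.5 kcal/mol of a difference; whether the harmonic treatment is right in itself, these counts do not say.

In this pair the difference changes by 0.8 kcal/mol, within the rule's 1.0 kcal/mol; the trifluoromethyl member stays the lower member, in electronic energy and in free energy.

How often such an estimate holds was counted on some computed cases of the class; for further cases it may hold less often.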